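At the reactant end of the path, before any bond has started to change, everything is still one molecule, and the whole step reads `C[n:9]1[n:1][c:2](-c2ccc([N+](=O)[O-])cc2)[o:6][c:4]1=O>>C[N-:9][N+:1]#[C:2]c1ccc([N+](=O)[O-])cc1.O=[C:4]=[O:6]`. The step drawn here, read from left to right, is a loss of carbon dioxide from a 1,3,4-oxadiazol-2(3H)-one to a nitrile imine.

A chemist starts by walking round the ring. It has five atoms. N9 is bonded to N1, N1 to C2, C2 to O6, O6 to C4, and C4 back to N9. Now the groups on those atoms. N9 carries a methyl group. N1 carries nothing beyond its two ring neighbours. C2 carries an aryl group, a phenyl ring with a nitro group para to the point of attachment. O6 carries nothing beyond C2 and C4. C4 carries a carbonyl oxygen outside the ring, so C4 is bonded to three heteroatoms: N9, O6 and that oxygen. In the ring as drawn, C2-N1 is the one double bond.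

Getting from this ring to the products takes two broken bonds. C2-O6 breaks on one side of the ring, and N9-C4 breaks on the other. Those two breaks split the ring into two fragments, with C2 and N9 in one and C4 and O6 in the other. No bond forms between atoms that were apart in the reactant.

The small fragment is C4 with O6 and the carbonyl oxygen, and that is carbon dioxide, `O=[C:4]=[O:6]`. C4-O6 rises to a double bond, so C4 ends up with two double bonds to oxygen and nothing else.

The large fragment is `C[N-:9][N+:1]#[C:2]c1ccc([N+](=O)[O-])cc1`, an open chain that runs from the methyl group through N9, N1 and C2 to the aryl group. N1 and N9 stay bonded to each other. C2-N1 is drawn there as a triple bond, N1 bears a formal plus charge and N9 a formal minus charge, and the chain as a whole has no net charge. The methyl group stays on N9 and the aryl group stays on C2, and neither group has a bond of its own on the list of changes.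

So the two bonds to watch are C2-O6 and N9-C4, on their way from ring to fragments. Where on that path does the saddle point lie?

A bond's progress is the share made of its change in Wiberg bond order from end to end of the path; the energies, electronic, in the gas phase, at B3LYP-D3(BJ)/def2-SVP, count from the minimum at the reactant end of the path. 55.8 kcal/mol up to the saddle point, +42.3 kcal/mol from end to end of the path. The saddle point has C2-O6 at 2.44 Å (bond order 0.12) and N9-C4 at 1.69 Å (bond order 0.59). There the two breaking bonds have come 69% of their way on the mean; in its class, 44 steps computed alike, the median is 70% and eight of ten lie between 68% and 70%: this step lies at the lower edge of that span, within a point of its end. These steps split at their median reaction energy, +37.1 kcal/mol: the less uphill half has its saddle points at a median of 70%, the other half at 70%: within a point of each other: in this class the two halves do not part; this step is of the more uphill half. Its class beside two others computed alike, in the order of their median reaction energies; each gives that median and the median of how far the bonds have come at the saddle points: a ring closure of an N-acyl nitrile imine to a 1,3,4-oxadiazole, 44 steps: -31.9 kcal/mol, 16%; a 1,3-dipolar cycloaddition of a nitrone to an alkene, 397 steps: -20.2 kcal/mol, 39%; this step's class, 44 steps: +37.1 kcal/mol, 70%. In 98 of every 100 steps of this step's class the bond that stands in C2-O6's place is further along at the saddle point than the one in N9-C4's, in 0 the other way round; in 2 the two are level or no call can be made; in this step C2-O6 is the further along. On a next step of this step's class allow for 2 points to either side of the class's median: eight of ten or more of its steps lie within that. At the more reliable ωB97M-V/def2-TZVP the median reaction energy for the ring closure of an N-acyl nitrile imine to a 1,3,4-oxadiazole would be about -41 kcal/mol in place of -31.9 kcal/mol.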